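Which bonds change in the step `[CH:2]#[N+:7][O-:4].CC(=O)O[C:1]1=[CH:3]CCC1>>CC(=O)O[C@@:1]12CCC[C@@H:3]1[CH:2]=[N:7][O:4]2`, and what reaction energy belongs to it? The ring of atoms in which the bonds change runs C2, N7, O4, C1, C3 and back to C2: five atoms. As drawn, from left to right, this step is a 1,3-dipolar cycloaddition of a nitrile oxide to an alkene. The left side holds two molecules. One is the nitrile oxide `[CH:2]#[N+:7][O-:4]`, in which C2 carries one hydrogen and a triple bond to N7; N7 bears the positive formal charge and O4 the negative one. The other is the alkene `CC(=O)O[C:1]1=[CH:3]CCC1`, a five-membered carbon ring with its double bond between C1 and C3. C1 bears an acetoxy group, and C3 bears one hydrogen. The right side holds one molecule, `CC(=O)O[C@@:1]12CCC[C@@H:3]1[CH:2]=[N:7][O:4]2`, in which a new five-membered ring shares C1-C3 with the carbon ring. Two bonds form: C2-C3 joins the carbon end of the nitrile oxide to the alkene carbon with the hydrogen, and O4-C1 joins its oxygen end to the alkene carbon with the acetoxy group. No bond breaks as drawn. C3-C1 drops to a single bond. C2-N7 is triple on the left and double on the right. On the right, N7 and O4 are drawn neutral. C1 and C3 are stereocentres in the drawn product. Each reaction energy is the difference between the separate, relaxed molecules of the two sides: what the product side has, less what the reactant side has; the geometries, the harmonic frequencies and the energies all come from one level, B3LYP-D3(BJ)/def2-SVP in the gas phase; throughout this class two molecules become one. This step has an electronic reaction energy of -50.1 kcal/mol; with zero-point energy it stands at -45.1 kcal/mol: a correction of +5.0 kcal/mol. The correction is a change in zero-point energy, the energy that every vibration keeps even at absolute zero: one molecule made from two has more vibrations than the two had together. Leaving the class aside and counting all 22,029 computed steps in which two molecules become one, none larger than 28 non-hydrogen atoms, the middle one of the corrections is +4.5 kcal/mol; four in five stay between +3.4 kcal/mol and +5.6 kcal/mol; without a class to go by, the estimate is the electronic reaction energy plus 4.5 kcal/mol, give or take 1.1 kcal/mol. That margin comes from the classes counted, most of them cycloadditions, and holds less often outside them. In this class by itself 1,539 steps are counted: a median correction of +3.8 kcal/mol, with four in five from +3.0 kcal/mol to +4.6 kcal/mol; the step told here stands over that range. The finer rule puts the reaction energy with zero-point energy of a further step of the class at its electronic reaction energy plus 3.8 kcal/mol, margin 0.8 kcal/mol (how far that range reaches from its median); both margins are on the correction between the two kinds of energy, neither on the level's own error. For this step the count of molecules alone leads to -45.6 kcal/mol, the calculation to -45.1 kcal/mol: a gap of 0.5 kcal/mol, inside the count's margin of 1.1 kcal/mol. By the class's median, -50.1 kcal/mol plus 3.8 kcal/mol, the estimate for this step is -46.3 kcal/mol: a gap of 1.2 kcal/mol to the computed -45.1 kcal/mol, outside the class's margin of 0.8 kcal/mol; here the coarser rule comes nearer. B3LYP-D3(BJ)/def2-SVP puts this step's electronic reaction energy too high: on the same geometries ωB97M-V/def2-TZVP gives -57.6 kcal/mol.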